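I start with the drawing: `CC[S@@:9](=O)[O:6][CH2:3][CH:1]=[CH2:4]>>CC[S@:9](=O)([CH2:4][CH:1]=[CH2:3])=[O:6]`. The sulfur S9 carries an ethyl group, a doubly bonded oxygen and O6. O6 links S9 to C3, a methylene group. C3 sits next to C1, and C1 carries the double bond to the terminal methylene C4. On the right, S9 carries the same ethyl group, two oxygens and C4. C1 now sits between C4 and C3, and C3 is the terminal methylene. So the allyl unit is attached through one end on the left and through its other end on the right. As drawn, from left to right, this step is a [2,3] rearrangement of an allyl sulfinate to an allyl sulfone.

I take the bonds one at a time. C4-S9 forms. C3-O6 breaks. C1-C3 rises to a double bond. C4-C1 drops to a single bond. O6-S9 rises to a double bond. The chain from S9 through O6, C3 and C1 ends at C4, so S9 takes up the atom at the other end of that chain. I commit to that list and move on.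

I need numbers now. Bond orders are Wiberg bond orders in the IAO basis. Also, energies are given in electronic energy at B3LYP-D3(BJ)/def2-SVP in the gas phase, unless something else is named, and a barrier is counted from the minimum at the reactant end of the path. C4-S9 and C3-O6 are the two bonds I watch. At 3% of the stretch of the path in which the bonds change the electronic energy at B3LYP-D3(BJ)/def2-SVP in the gas phase is 17.6 kcal/mol above the minimum at the reactant end of the path, with C4-S9 at 2.71 Å (bond order 0.04), C3-O6 at 1.54 Å (0.87).

Where does the transition state lie? The transition state lies at 36% of the stretch of the path in which the bonds change. How high does it stand? The calculation gives a barrier of 34.3 kcal/mol in electronic energy above the minimum at the reactant end of the path at B3LYP-D3(BJ)/def2-SVP in the gas phase. Beside it stands a barrier of 35.8 kcal/mol in electronic energy above the minimum at the reactant end of the path at ωB97M-V/def2-TZVP//B3LYP-D3(BJ)/def2-SVP in the gas phase.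

How far have the two bonds changed at that saddle point? The two forming and breaking bonds have made 46% of their change in bond order at the transition state, on average: by that measure (under 40% early, over 60% late) it is central; where it lies on the way, in per cent of the stretch, is another measure.

Do C3-O6 and C4-S9 change together or one after the other? Along the path C4-S9 lags behind C3-O6. Where along the stretch does each bond reach its midpoint? C3-O6 is half changed at 29% of the stretch of the path in which the bonds change, and C4-S9 is half changed at 55% of that stretch. The path runs in one stage.

Now C4-S9 and C3-O6 again. At 98% of the stretch of the path in which the bonds change the electronic energy at B3LYP-D3(BJ)/def2-SVP in the gas phase is 12.8 kcal/mol above the minimum at the reactant end of the path, with C4-S9 at 1.96 Å (bond order 0.67), C3-O6 at 2.67 Å (0.03).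

The point at 98% of that stretch is not the path's end: its energy stands 9.4 kcal/mol above the minimum at the product end of the path. The calculation puts the whole step at a reaction energy of 3.4 kcal/mol in electronic energy between the minima at the two ends of the path at B3LYP-D3(BJ)/def2-SVP in the gas phase. The def2-SVP basis is too small for the bonds of oxidised sulfur. This step's reaction energy is better taken from ωB97M-V/def2-TZVP, which on the same geometries gives -10.1 kcal/mol. In electronic energy the step is therefore downhill, not uphill.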